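Here is my structure: `[NH:4]([C:2](=[O:1])[C@H:7](C)N1CCN(CC1)c1ccccc1)[c:6]1scc[n:5]1`. I start at the phenyl ring. It hangs on a piperazine ring. The far nitrogen of that piperazine is bonded to C7, which carries a methyl group. From C7 I step to C2, where O1 sits. Then I reach N4, which holds H4 and C6. C6 belongs to a thiazole ring, with N5 and a sulfur as its neighbours. The moving part is C2-N4. No bond forms or breaks: this is a rotation about the bond from carbon to nitrogen in an N-aryl amide. Before the turn H4 stands on the side of O1, and after the turn C6 does. Behind energies and geometries stands OrbMol v2, which is a neural network potential.

The forecaster began with the start, where H4 sat beside O1 and the thiazole ring was pushed toward C7 and its branched, amine-bearing substituents. That crowding was taken to twist the ring or the amide and to cost energy. The end looked like the normal arrangement of a secondary amide, with the clash gone, H4 able to reach the piperazine nitrogen on C7, and C6 beside O1, where the ring could stay coplanar with the amide and its sulfur could touch O1. The forecaster therefore put the end clearly lower than in simple amides. The climb was reasoned from the barrier of the normal form: the electron-poor thiazole competed for the N4 lone pair and weakened C2-N4, and the energy gap between the minima, along with strain relieved on the way, took it down further. At the saddle point the forecaster pictured the N4 lone pair perpendicular to the carbonyl system and the resonance lost, with C2-N4 stretched toward a single bond. The acyl carbon and the pyramidal nitrogen were then allowed to trim that stretch a little.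

Now the calculation. The potential imitates ωB97M-V in def2-TZVPD. I take the geometry first. C2-N4 passes from 1.38 Å before the turn to 1.46 Å at the transition state and to 1.36 Å after the turn. For the axis at the saddle point the forecast was 1.43 Å, 0.03 Å too short. At the transition state the sum of the three bond angles at N4 comes to about 340°; it is 359° before the turn and 360° after the turn. At the transition state C2-O1 is 1.20 Å; it is 1.21 Å before the turn and 1.22 Å after the turn. C2-C7 is 1.53 Å before the turn, 1.52 Å in the transition structure and 1.53 Å after the turn. I read the torsions next. The dihedral angle O1-C2-N4-H4 passes from about -10° through 54° at the saddle point to about -175°. Before the turn the torsion O1-C2-N4-C6 is about -175°, at the transition state -74°, after the turn about 0°. At the transition state H4 and C6 straddle the carbonyl plane and lean toward O1. The group joined through N4-C6 turns as well. The twist about N4-C6 (zero when flat) moves from about 70° through about 10° in the transition state to about 0°.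

I turn to the energies. Values are gas-phase electronic energy, measured from the starting minimum. I find a climb of 15.6 kcal/mol to the saddle point. The path began from a single initial conformer. For the barrier the guess was 12.0 kcal/mol, 3.6 kcal/mol too low. The step ends 6.9 kcal/mol below its start, and I read off a return barrier of 22.5 kcal/mol. The guess of -6.5 kcal/mol for end minus start was 0.4 kcal/mol too high. Just one of the two paths over the top was computed.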